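`O=[N+]([O-])c1cccc([C:7]([C:2]2=[C:6]([CH3:8])CCC2)=[O:1])c1`

The question is what barrier the step below has and how far that number differs from level to level.

The carbonyl carbon C7 carries the oxygen O1 and a benzene ring with a nitro group in the meta position. On its other side, C7 is bonded to C2, a carbon of a five-membered ring. C2 is double-bonded to the neighbouring ring carbon C6, and C6 bears the methyl carbon C8, which holds H8. As drawn, the step is `O=[N+]([O-])c1cccc([C:7]([C:2]2=[C:6]([CH3:8])CCC2)=[O:1])c1>>O=[N+]([O-])c1cccc(/[C:7](=[C:2]2\CCC[C:6]2=[CH2:8])[OH:1])c1`. H8 leaves C8 and ends on O1: H8-C8 breaks and H8-O1 forms. Along the chain between them, C8-C6 rises to a double bond, C6-C2 drops to a single bond, C2-C7 rises to a double bond and C7-O1 drops to a single bond. The product has a methylene end on C6 and a hydroxyl group on C7.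

As drawn, from left to right, this step is a [1,5] sigmatropic shift of hydrogen from a methyl group, cis to the carbonyl group, to the oxygen of an enone or enal, giving a dienol.

The saddle point and the minima on both sides were optimised at B3LYP-D3(BJ)/def2-SVP in gas phase, and every other level is a single point on those geometries. What does each of the other levels do to the barrier, and what do the barriers themselves come to? For the energies that enter now, unless something else is named, an energy here is an electronic energy at B3LYP-D3(BJ)/def2-SVP in the gas phase and a barrier is counted from the reactant at its lowest located minimum.

The first level to take carries another basis set: set against B3LYP-D3(BJ)/def2-SVP, B3LYP/6-31G(d)//B3LYP-D3(BJ)/def2-SVP raises the barrier, counted from the reactant at its lowest located minimum, by 3.2 kcal/mol (this shift includes the effect of dropping the dispersion correction); both barriers are in electronic energy in the gas phase. The next carries that basis set as well, with the dispersion term of the geometry's own level: set against B3LYP-D3(BJ)/def2-SVP, B3LYP-D3(BJ)/6-31G(d)//B3LYP-D3(BJ)/def2-SVP raises the barrier, counted from the reactant at its lowest located minimum, by 3.7 kcal/mol; both barriers are in electronic energy in the gas phase. A third keeps that basis set and brings another functional: set against B3LYP-D3(BJ)/def2-SVP, M06-2X/6-31G(d)//B3LYP-D3(BJ)/def2-SVP raises the barrier, counted from the reactant at its lowest located minimum, by 5.2 kcal/mol; both barriers are in electronic energy in the gas phase. The last has the basis set of the geometry's own level again, with a further functional: set against B3LYP-D3(BJ)/def2-SVP, PBE0-D3(BJ)/def2-SVP//B3LYP-D3(BJ)/def2-SVP lowers the barrier, counted from the reactant at its lowest located minimum, by 1.6 kcal/mol; both barriers are in electronic energy in the gas phase.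

The barriers themselves stand in the same order of levels. On the geometries optimised at B3LYP-D3(BJ)/def2-SVP, the saddle point's and those of the minima on both sides, the barrier in electronic energy above the reactant at its lowest located minimum in the gas phase comes to 28.3 kcal/mol at B3LYP-D3(BJ)/def2-SVP, 31.5 kcal/mol at B3LYP/6-31G(d), 32.0 kcal/mol at B3LYP-D3(BJ)/6-31G(d), 33.5 kcal/mol at M06-2X/6-31G(d) and 26.7 kcal/mol at PBE0-D3(BJ)/def2-SVP.

Now the reaction energies, in that order too. The step starts this series with a 12.2 kcal/mol reaction energy at B3LYP-D3(BJ)/def2-SVP in the gas phase, in electronic energy, between the reactant and the product, each at its lowest located minimum. Next comes a 16.4 kcal/mol reaction energy at B3LYP/6-31G(d)//B3LYP-D3(BJ)/def2-SVP in the gas phase, in electronic energy, between the reactant and the product, each at its lowest located minimum. The calculation then has a 16.7 kcal/mol reaction energy at B3LYP-D3(BJ)/6-31G(d)//B3LYP-D3(BJ)/def2-SVP in the gas phase, in electronic energy, between the reactant and the product, each at its lowest located minimum. After that stands a 14.9 kcal/mol reaction energy at M06-2X/6-31G(d)//B3LYP-D3(BJ)/def2-SVP in the gas phase, in electronic energy, between the reactant and the product, each at its lowest located minimum. The series closes with an 11.9 kcal/mol reaction energy at PBE0-D3(BJ)/def2-SVP//B3LYP-D3(BJ)/def2-SVP in the gas phase, in electronic energy, between the reactant and the product, each at its lowest located minimum.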